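Which ring of atoms carries the bonds that change? The reaction as drawn holds its atoms: `CC[N+:5](=[CH2:8])[O-:4].C[C:9]([N+](=O)[O-])=[CH2:1]>>CC[N:5]1[CH2:8][C@:9](C)([N+](=O)[O-])[CH2:1][O:4]1`.

The step drawn here, read from left to right, is a 1,3-dipolar cycloaddition of a nitrone to an alkene.

What does each molecule bring to that ring? The nitrone `CC[N+:5](=[CH2:8])[O-:4]` has an ethyl group on N5, which bears the formal positive charge. N5 is double-bonded to the methylene carbon C8 and singly bonded to O4, which bears the formal negative charge. The alkene `C[C:9]([N+](=O)[O-])=[CH2:1]` has its double bond between the methylene carbon C1 and C9, and C9 bears a methyl group and a nitro group.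

Which atoms meet? At the transition state the reacting atoms N5, C8, C9, C1 and O4 form a ring of five atoms, and its shape is exo, with the nitro group as the reference group.

Which bonds change? Two bonds form, C8-C9 and O4-C1, and they close the ring of the product `CC[N:5]1[CH2:8][C@:9](C)([N+](=O)[O-])[CH2:1][O:4]1`. C8-N5 drops to a single bond, and so does C9-C1. In the product N5 and O4 carry no formal charge, and C9 bears the methyl group, the nitro group, C8 and C1.

In this class two molecules meet at the saddle point; level, geometries and harmonic frequencies: B3LYP-D3(BJ)/def2-SVP, gas phase; both barriers count from the separated molecules.

Zero-point energy is what a molecule's vibrations keep at absolute zero; a barrier takes in its change from starting point to saddle point.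

This step has an electronic barrier of 2.8 kcal/mol; with zero-point energy it stands at 4.5 kcal/mol: a correction of +1.7 kcal/mol.

319 steps counted for the class: a median correction of +1.6 kcal/mol, four in five between +1.2 kcal/mol and +1.9 kcal/mol; this step's correction lies inside that range.

To estimate a further step of this class, add 1.6 kcal/mol to its electronic barrier and expect to be within 0.4 kcal/mol, as for at least four in five counted steps.

Tried on this step: 2.8 kcal/mol and 1.6 kcal/mol add up to 4.4 kcal/mol; the calculation gives 4.5 kcal/mol: 0.1 kcal/mol off, inside the margin.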